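I start with the first partner, `CC[C:9]#[N+:5][N-:3]C`. An ethyl group sits on C9, and C9 is triple-bonded to N5. N5 carries a formal positive charge. N3, next to it, carries a formal negative charge and a methyl group. Now the second partner, `CO[C:2](C)=[CH2:7]`. C2 bears a methoxy group and a methyl group, and its double bond runs to C7, a methylene end. The product as drawn is `CC[C:9]1=[N:5][N:3](C)[CH2:7][C@:2]1(C)OC`. As drawn, from left to right, this step is a 1,3-dipolar cycloaddition of a nitrile imine to an alkene.

I read the changes off the drawing. Two bonds form: C9-C2 and N3-C7. C2-C7 drops to a single bond. C9-N5 is drawn triple on the left and double on the right. The ethyl group stays on C9. The methoxy and methyl groups stay on C2, which now has both C9 and C7 as neighbours. At the transition state, the reacting atoms form a ring of five atoms.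

The saddle point and the minima on both sides were optimised at B3LYP-D3(BJ)/def2-SVP. Every other level here is a single point on those geometries. That leaves me two questions. How high is the barrier at each level? What does each level give for the reaction energy?

What follows is electronic energy at B3LYP-D3(BJ)/def2-SVP in the gas phase, with each barrier counted from the separated molecules, wherever nothing else is named. I begin where the geometry was found: the step carries a barrier that comes to 7.2 kcal/mol above the separated molecules, in electronic energy at B3LYP-D3(BJ)/def2-SVP in the gas phase. Next I take the single points. One of them gives a barrier that comes to 10.5 kcal/mol above the separated molecules, in electronic energy at M06-2X/6-311+G(d,p)//B3LYP-D3(BJ)/def2-SVP in the gas phase. The other gives a barrier that comes to 11.5 kcal/mol above the separated molecules, in electronic energy at ωB97M-V/def2-TZVP//B3LYP-D3(BJ)/def2-SVP in the gas phase.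

Now the product end of the path. For the step from the two partners to `CCC1=NN(C)C[C@]1(C)OC`, the calculation gives a reaction energy of -59.7 kcal/mol between the separate, relaxed molecules of the two sides, in electronic energy at B3LYP-D3(BJ)/def2-SVP in the gas phase. The first single point comes to a reaction energy of -64.8 kcal/mol between the separate, relaxed molecules of the two sides, in electronic energy at M06-2X/6-311+G(d,p)//B3LYP-D3(BJ)/def2-SVP in the gas phase. The second comes to a reaction energy of -65.3 kcal/mol between the separate, relaxed molecules of the two sides, in electronic energy at ωB97M-V/def2-TZVP//B3LYP-D3(BJ)/def2-SVP in the gas phase.

Last, I set the barrier of each single point against the barrier of the geometry's own level, one level after the other. With B3LYP-D3(BJ)/def2-SVP as the reference, M06-2X/6-311+G(d,p)//B3LYP-D3(BJ)/def2-SVP gives a barrier, counted from the separated molecules, that is 3.3 kcal/mol higher, in electronic energy in the gas phase. I keep the same order for the remaining level. With B3LYP-D3(BJ)/def2-SVP as the reference, ωB97M-V/def2-TZVP//B3LYP-D3(BJ)/def2-SVP gives a barrier, counted from the separated molecules, that is 4.3 kcal/mol higher, in electronic energy in the gas phase.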